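One molecule, `C[N-:9][N+:5]#[C:3]C(F)(F)F`, is a chain of three atoms, C3, N5 and N9. A trifluoromethyl group sits on C3, a methyl group sits on N9, and the central atom N5 is bonded only to its two neighbours. C3-N5 is drawn as a triple bond, with a formal plus charge on N5 and a formal minus charge on N9. The other molecule, `COC[C:8]#[C:4]C`, is an internal alkyne. Its carbons C8 and C4 are joined by a triple bond, a methoxymethyl group sits on C8, and a methyl group sits on C4. The methylene of the methoxymethyl group stands next to C8 and carries the ether oxygen. Neither alkyne carbon bears a hydrogen.

The product as drawn is `COC[c:8]1[c:3](C(F)(F)F)[n:5][n:9](C)[c:4]1C`, a pyrazole, whose five-membered ring holds C3, N5, N9, C4 and C8. The drawing shows which ends meet: C3 is bonded to C8, the carbon with the methoxymethyl group, and N9 is bonded to C4, the carbon with the methyl group. Two bonds form in this step, C3-C8 and N9-C4, and N5 forms no new bond. Each of the four substituents stays on the atom that carried it, and the formal charges of the chain are gone from the product as drawn. At the saddle point the reacting atoms form a ring of five atoms. How high is the barrier to this step?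

Energies are electronic, at B3LYP-D3(BJ)/def2-SVP; the barrier is counted from the complex of the two partners; each number in a solvent rests on single points at the gas-phase geometries and is set against the gas phase; 0.5 kcal/mol or less counts as about the same. The calculation gives a barrier of 10.0 kcal/mol in the gas phase. The conductor-like model raises the barrier by 1.0 kcal/mol in acetonitrile and raises it by 0.6 kcal/mol in toluene. SMD raises the barrier by 1.2 kcal/mol in acetonitrile and raises it by 0.9 kcal/mol in toluene. The conductor-like model and SMD lie within 0.5 kcal/mol of each other in the barrier, for each solvent. Charges are IAO charges. The labelled atoms are C3, N5 and N9 of the three-atom chain and C8 and C4 of the alkyne, and at them C3-C8 and N9-C4 form, and C3-N5 and C8-C4, triple bonds as drawn in the reactants, become ring bonds of the product. Signs aside, the labelled atoms bear 0.16 e less charge at the transition state than at the reactant end of the path. In every 100 steps computed alike whose labelled atoms bear over 0.10 e less charge, signs aside, at the transition state, acetonitrile in the conductor-like model lowers the barrier in 31, raises it in 33 and leaves it about the same in 36: this step belongs to the 33 with the higher barrier; in SMD acetonitrile raises this step's barrier.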